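Take nothing on trust: what can be said before any calculation? Only what the drawing shows. In `Br[c:5]1o[cH:7][cH:6][cH:1]1` a five-membered ring holds one oxygen, and the bromine stands on C5, right beside that ring oxygen. C7 stands on the other side of the ring oxygen and carries hydrogen, and C1 and C6 join C5 to C7 along the carbon edge of the ring. In `FC(F)[CH:4]=[O:8]` the carbon C4 is double-bonded to O8 and bears the difluoromethyl group.

Which bonds have to form? The two ends of that carbon-oxygen double bond must reach the ring carbons C5 and C7, and there are two ways to pair them. In `Br[c:5]1o[cH:7][cH:6][cH:1]1.FC(F)[CH:4]=[O:8]>>FC(F)[C@@H:4]1[C@@H:7]2O[C@@:5](Br)([CH:1]=[CH:6]2)[O:8]1`, C7-C4 and C5-O8 form, and this pairing goes by the name meta. In `Br[c:5]1o[cH:7][cH:6][cH:1]1.FC(F)[CH:4]=[O:8]>>FC(F)[C@@H:4]1[C@:5]2(Br)O[C@@H:7]([CH:6]=[CH:1]2)[O:8]1`, C5-C4 and C7-O8 form, and this pairing goes by the name ortho. The ring oxygen stays as a bridge between C5 and C7 in both. As drawn, C6-C1 rises to a double bond, while C1-C5, C7-C6 and C4-O8 each drop to a single bond. Each pairing comes in an exo and an endo form, which makes four paths from the same two molecules. At each transition state the reacting atoms form a ring of six atoms.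

What would one bet on from the structures alone? The forecaster reasoned that lone-pair donation from the bromine would build up electron density at C7. It reasoned that C7 would then be the most nucleophilic position of the ring. The forecaster expected that C4, the electrophilic end of the carbonyl group, would bond to C7. Both meta barriers should then lie below both ortho barriers. The forecaster thought that the difluoromethyl group would offer the diene no pi system. The endo form should gain little from it and should pay a price for tucking the group under the ring. Exo should then lie below endo within each pairing, giving the sequence exo meta, endo meta, exo ortho, endo ortho.

What follows is electronic energy at ωB97M-V/def2-TZVP on geometries from B3LYP-D3(BJ)/def2-SVP in the gas phase, with each barrier counted from the separated molecules, wherever nothing else is named. The blind forecast that the barriers would rise in the order the exo meta path, the endo meta path, the exo ortho path and the endo ortho path does not hold: in rising order of the barrier in electronic energy above the separated molecules at ωB97M-V/def2-TZVP//B3LYP-D3(BJ)/def2-SVP in the gas phase: the endo meta path, 17.4 kcal/mol, and the exo meta path, 17.8 kcal/mol, and the endo ortho path, 18.4 kcal/mol, about the same; the exo ortho path, 20.6 kcal/mol.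

Barriers alone leave the structures unseen, so what do the saddle points look like? By bond order is meant the Wiberg bond order in the IAO basis, at B3LYP-D3(BJ)/def2-SVP. How far have the forming bonds come on the exo meta path? The saddle point shows 1.84 Å for C7-C4 and 2.08 Å for C5-O8 at the transition state of the exo meta path. The two forming bonds have made 49% of their change in bond order on average. At the transition state of the exo meta path, C7-C4 is further along than C5-O8.

Does the endo ortho path look any different? Its saddle point has 1.89 Å for C5-C4 and 2.01 Å for C7-O8 at the transition state of the endo ortho path, and the two forming bonds have made 50% of their change in bond order on average. And the exo ortho path? There the optimised structure has 1.95 Å for C5-C4 and 1.98 Å for C7-O8 at the transition state of the exo ortho path, and the two forming bonds have made 49% of their change in bond order on average. What of the endo meta path? Here the calculation has 1.82 Å for C7-C4 and 2.06 Å for C5-O8 at the transition state of the endo meta path, and the two forming bonds have made 50% of their change in bond order on average. C7-C4 is further along than C5-O8 at the transition state of the endo meta path.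

Where along the path do these structures stand? The transition state is central in all four paths. Do the two forming bonds of one path keep pace with each other? In rising order of the synchronicity at the transition state: the exo meta path, 0.70, and the endo meta path, 0.71, about the same; the endo ortho path, 0.80, and the exo ortho path, 0.83, about the same.

Back to the energies, then: how far apart do the two meta barriers lie? The barrier in electronic energy above the separated molecules at ωB97M-V/def2-TZVP//B3LYP-D3(BJ)/def2-SVP in the gas phase of the endo meta path and that of the exo meta path lie 0.4 kcal/mol apart, which counts as about the same. The endo meta path and the exo meta path lie too close to name a winner. And what separates the exo ortho path from the endo meta path? The barrier in electronic energy above the separated molecules at ωB97M-V/def2-TZVP//B3LYP-D3(BJ)/def2-SVP in the gas phase of the exo ortho path lies 3.2 kcal/mol above that of the endo meta path. Across the four paths the calculation finds a range of 3.2 kcal/mol between the lowest and the highest value of the barrier in electronic energy above the separated molecules at ωB97M-V/def2-TZVP//B3LYP-D3(BJ)/def2-SVP in the gas phase in the series.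

What about the two sides of each reaction? In rising order of the reaction energy in electronic energy between the separate, relaxed molecules of the two sides at ωB97M-V/def2-TZVP//B3LYP-D3(BJ)/def2-SVP in the gas phase: the exo meta path, -6.5 kcal/mol; the endo meta path, -5.4 kcal/mol, and the endo ortho path, -5.0 kcal/mol, and the exo ortho path, -4.8 kcal/mol, about the same.

How far do the barriers depend on the method? One further figure is a 15.5 kcal/mol barrier in electronic energy above the separated molecules at B3LYP-D3(BJ)/def2-SVP in the gas phase on the exo meta path. Next comes a 16.4 kcal/mol barrier in electronic energy above the separated molecules at B3LYP-D3(BJ)/def2-SVP in the gas phase on the endo ortho path. Then comes an 18.3 kcal/mol barrier in electronic energy above the separated molecules at B3LYP-D3(BJ)/def2-SVP in the gas phase on the exo ortho path. Beside these stands a 15.4 kcal/mol barrier in electronic energy above the separated molecules at B3LYP-D3(BJ)/def2-SVP in the gas phase on the endo meta path.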